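`CCC(=O)/[CH:3]=[CH:5]/[CH2:8][SiH2:2]C>>CCC(=O)[C@H:3]([CH:5]=[CH2:8])[SiH2:2]C` and `C[SiH2:2][CH2:8]/[CH:5]=[CH:3]/c1ccc(F)cc1>>C[SiH2:2][C@H:3](c1ccc(F)cc1)[CH:5]=[CH2:8]`

As drawn, from left to right, either reaction is a 1,3-silyl shift of an allylsilane.

The single change between the two structures is one group: propanoyl in the propanoyl member, 4-fluorophenyl in the 4-fluorophenyl member. Everything else in the two reactants is drawn alike, so one description does for both. Note to self, walk along the chain: the varied group, then C3, double-bonded to C5, then the methylene carbon C8, then silicon Si2, which carries one methyl group and two hydrogens. In the propanoyl member, the carbonyl carbon of a ketone is bonded to C3. In the 4-fluorophenyl member, a carbon of the six-membered ring is bonded to C3, with fluorine on the ring carbon opposite.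

Bond changes, same in both: Si2-C3 forms and Si2-C8 breaks. C5-C3 drops to a single bond, and C8-C5 rises to a double bond. The varied group sits directly on C3, an atom that gains a bond to Si2, and its own bonds are drawn unchanged. Each product has C3 as a stereocentre bearing Si2, one hydrogen, the varied group and C5, while C5 and C8 make up a terminal vinyl group.

The kind of energy and the medium stay the same throughout: electronic energy, in the gas phase; both members' barriers are counted from the reactant at its lowest located minimum; one set of geometries, from B3LYP-D3(BJ)/def2-SVP, serves both levels; two barriers that lie 1.0 kcal/mol or less apart count as too close to call.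

The propanoyl member comes to a barrier of 44.2 kcal/mol at B3LYP/def2-SVP, the 4-fluorophenyl member to one of 49.9 kcal/mol; between the two lies a gap of 5.7 kcal/mol, the propanoyl member being the lower.

At B3LYP-D3(BJ)/def2-SVP one finds a barrier of 42.3 kcal/mol for the propanoyl member and of 47.9 kcal/mol for the 4-fluorophenyl member: the two lie 5.6 kcal/mol apart, and the propanoyl member has the lower barrier.

Set against B3LYP/def2-SVP, B3LYP-D3(BJ)/def2-SVP moves the propanoyl member's barrier by -1.9 kcal/mol and the 4-fluorophenyl member's by -2.0 kcal/mol; the 4-fluorophenyl member's barrier less the propanoyl member's makes a gap of +5.7 kcal/mol before the change and of +5.6 kcal/mol after, a move of 0.1 kcal/mol.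

Over 245 counted pairs, made of 186 reactions of this class, barriers move by 2.0 kcal/mol in the median, gaps by 0.4 kcal/mol, each taken without its sign; in eight of ten pairs the gap moves by 0.8 kcal/mol at most; of the 158 pairs whose gap is called at B3LYP/def2-SVP, the order is kept at B3LYP-D3(BJ)/def2-SVP by 145, turned round by none and too close to call for 13; this pair is among those counted.

Where a further pair of the class comes in, the gap at B3LYP-D3(BJ)/def2-SVP is estimated as the gap at B3LYP/def2-SVP, plus or minus 0.8 kcal/mol in eight cases of ten; a barrier by itself moves by 2.0 kcal/mol in the median, at least twice as far as a gap (0.4 kcal/mol); what is counted is how the change of level carries through a pair, not the error of either level.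

For this pair the gap's move is 0.1 kcal/mol: within the 0.8 kcal/mol of eight in ten; and the order stands: the lower barrier is the propanoyl member's at B3LYP/def2-SVP and at B3LYP-D3(BJ)/def2-SVP.

How often such an estimate holds was counted on some computed cases of the class; for further cases it may hold less often.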